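We start with the frontier orbitals of the two molecules on the board, and we name them now: partner A is `CC[C:5]#[N+:9][N-:2]C`, which bears N2, C5 and N9, and partner B is `C[C:4](=[O:1])c1cccs1`, which bears O1 and C4. Energies are given in electronic energy at ωB97M-V/def2-TZVP//B3LYP-D3(BJ)/def2-SVP in the gas phase and a barrier is counted from the separated molecules, unless something else is named. Partner A has the HOMO of partner A at -5.7 eV at B3LYP-D3(BJ)/def2-SVP and the LUMO of partner A at -0.3 eV at B3LYP-D3(BJ)/def2-SVP. Partner B has the HOMO of partner B at -6.9 eV at B3LYP-D3(BJ)/def2-SVP and the LUMO of partner B at -1.8 eV at B3LYP-D3(BJ)/def2-SVP. Which pairing of filled and empty orbital lies closer? Here the gap from the HOMO of partner B to the LUMO of partner A at B3LYP-D3(BJ)/def2-SVP, 6.6 eV, is larger than the gap from the HOMO of partner A to the LUMO of partner B at B3LYP-D3(BJ)/def2-SVP, 3.8 eV.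

Now the drawing: `CC[C:5]#[N+:9][N-:2]C.C[C:4](c1cccs1)=[O:1]>>CC[C:5]1=[N:9][N:2](C)[C@:4](C)(c2cccs2)[O:1]1`. The step drawn here, read from left to right, is a 1,3-dipolar cycloaddition of a nitrile imine to a carbonyl group.

C5-O1 and N2-C4 are the two new bonds. O1-C4 drops to a single bond, and C5-N9 goes from a triple to a double bond as drawn. The product is a five-membered ring. C5 carries an ethyl group, N2 a methyl group, and C4 a methyl group and a thiophene ring. Does the path pass through an intermediate on the way to that ring, and how far apart do the reacting atoms stand at the saddle point?

Here the path runs in one stage. The saddle point has a single imaginary frequency of 327i cm-1, and the optimised structure shows lengths of 2.09 Å for C5-O1 and 2.18 Å for N2-C4 at the transition state.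

How far has each bond changed there? The bond orders are of Wiberg's kind, in the IAO basis, at B3LYP-D3(BJ)/def2-SVP. The new bonds appear as C5-O1 with a bond order of 0.24 at the transition state and N2-C4 with a bond order of 0.29. The old framework appears as C5-N9 with a bond order of 2.13, O1-C4 with a bond order of 1.52 and N9-N2 with a bond order of 1.34. Next, on average the two forming bonds stand at 27% of their change in bond order. Where on the path does that place it? In the calculation, the saddle point is early.

What does it cost to bend each partner into shape? Here the electronic distortion energy of partner B at B3LYP-D3(BJ)/def2-SVP in the gas phase, 6.6 kcal/mol, is smaller than that of partner A, 17.0 kcal/mol. What do the bent partners then give back? The computed answer is an electronic interaction energy of -22.0 kcal/mol between the two distorted partners at the transition state at B3LYP-D3(BJ)/def2-SVP in the gas phase.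

How high is the climb? The calculation finds a 4.7 kcal/mol barrier at ωB97M-V/def2-TZVP//B3LYP-D3(BJ)/def2-SVP in the gas phase, in electronic energy, above the separated molecules.

And where does the step end? It ends at `CCC1=NN(C)[C@](C)(c2cccs2)O1`, with a reaction energy of -55.6 kcal/mol at ωB97M-V/def2-TZVP//B3LYP-D3(BJ)/def2-SVP in the gas phase, in electronic energy, between the separate, relaxed molecules of the two sides.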